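Start with what sits on the atoms that react. In the azimine `C/[N:9]=[N+:5](\C)[N-:3]c1ccccc1`, three nitrogens lie in a chain. N9 at one end carries a methyl group and is drawn with a double bond to N5. N5 in the middle carries a second methyl group and the formal positive charge. N3 at the other end carries the phenyl ring and the formal negative charge. The partner `CO[C:1]#[CH:4]` is a terminal alkyne: C1 carries the methoxy group through its oxygen, and C4 carries a hydrogen. So the two alkyne carbons differ, and the two ends of the nitrogen chain differ as well, with methyl on N9 and phenyl on N3.

The reaction as drawn is `C/[N:9]=[N+:5](\C)[N-:3]c1ccccc1.CO[C:1]#[CH:4]>>CO[C:1]1=[CH:4][N:9](C)[N:5](C)[N:3]1c1ccccc1`. As drawn, from left to right, this step is a 1,3-dipolar cycloaddition of an azimine to an alkyne.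

Reading the drawing, two bonds form: N9-C4 and N3-C1. They tie the ends of the nitrogen chain to the two alkyne carbons. N9-N5 drops to a single bond, and C1-C4 drops from a triple to a double bond. The product carries no formal charges as drawn. It has a five-membered ring, with methyl groups on two neighbouring nitrogens, the phenyl ring on the third nitrogen and the methoxy group on a ring carbon.

What the drawing cannot tell is the height of the climb and the place of the transition state on the path. For the energies, barriers are counted from the complex of the two partners; unless something else is named they are given in electronic energy, in the gas phase, at B3LYP-D3(BJ)/def2-SVP. For the bonds, by bond order is meant the Wiberg bond order in the IAO basis.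

The atom pairs to watch on the climb are N9 with C4 and N3 with C1. 24% into the stretch of the path in which the bonds change, the electronic energy at B3LYP-D3(BJ)/def2-SVP in the gas phase stands at 16.3 kcal/mol above the complex of the two partners; N9-C4 is 2.30 Å long (bond order 0.17), N3-C1 is 2.38 Å long (0.15).

Where on the path does the transition state lie? The transition state comes at 41% of the stretch of the path in which the bonds change. Judged by how far the bond changes have come, the transition state is early. The path has a single stage.

How high does the transition state stand? The calculation gives a barrier of 18.9 kcal/mol in electronic energy above the complex of the two partners at B3LYP-D3(BJ)/def2-SVP in the gas phase. Beside it stands a barrier of 21.9 kcal/mol in electronic energy above the complex of the two partners at ωB97M-V/def2-TZVP//B3LYP-D3(BJ)/def2-SVP in the gas phase.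

Beyond the transition state, the bonds to look at are again N9-C4 and N3-C1. 97% into the stretch of the path in which the bonds change, the electronic energy at B3LYP-D3(BJ)/def2-SVP in the gas phase stands at 30.7 kcal/mol below the complex of the two partners; N9-C4 is 1.47 Å long (bond order 1.04), N3-C1 is 1.63 Å long (0.88). At 97% of that stretch the path is not yet at its end: the energy there lies 22.8 kcal/mol above the minimum at the product end of the path. The step comes out with a -53.5 kcal/mol reaction energy in electronic energy between the minima at the two ends of the path at B3LYP-D3(BJ)/def2-SVP in the gas phase.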